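The bond to be made in `O=[N+]([O-])c1cccc(-c2cn[c:3]([N:1]=[N+:2]=[N-:4])[n:8]c2)c1>>O=[N+]([O-])c1cccc(-c2cn[c:3]3[n:1][n:2][n:4][n:8]3c2)c1` is N8-N4, and the drawing asks for no bond to be broken outright. As drawn, from left to right, this step is an azide-tetrazole ring closure.

The reactant carries a chain of three nitrogens, N1, N2 and N4, joined to C3 through N1. In the drawing N2 bears a formal positive charge and N4 a formal negative one. C3 belongs to a six-membered ring with two ring nitrogens, and N8 is one of these, bonded directly to C3. The ring carbon across from C3 bears a benzene ring with a nitro group in the meta position. Reactant and product are isomers, one molecule throughout, and no second partner enters the drawing. The product as drawn has a five-membered ring sharing an edge with the six-membered one. That new ring is made up of C3, N1, N2, N4 and N8, so N4, the free end of the chain in the reactant, is bonded to N8 in the product. The benzene ring and the nitro group carry no labels, and no bond among their atoms is among those that change.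

Two further bonds belong to the account. Where this discussion speaks of them, the bond orders are of Wiberg's kind, in the IAO basis. By the computed bond orders, C3-N1 goes up along the step and N2-N4 goes down. What the drawn structures can settle ends here; the height of the path and its course are for the calculation to show.

For the path, unless something else is named, an energy here is an electronic energy at B3LYP-D3(BJ)/def2-SVP in the gas phase, and a barrier is counted from the minimum at the reactant end of the path. How far apart do N8 and N4 stand near the opening of the stretch in which the bonds change? 3% into the stretch of the path in which the bonds change, the electronic energy at B3LYP-D3(BJ)/def2-SVP in the gas phase stands at 17.9 kcal/mol above the minimum at the reactant end of the path; N8-N4 is 2.37 Å long (bond order 0.10).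

Where does the transition state lie? The transition state comes at 50% of the stretch of the path in which the bonds change; judged by how far the bond changes have come, the transition state is early. How high does it stand? The calculation finds a barrier of 25.3 kcal/mol in electronic energy above the minimum at the reactant end of the path at B3LYP-D3(BJ)/def2-SVP in the gas phase. Beside it stands a barrier of 24.4 kcal/mol in electronic energy above the minimum at the reactant end of the path at ωB97M-V/def2-TZVP//B3LYP-D3(BJ)/def2-SVP in the gas phase.

At which point of the stretch is the new bond between N8 and N4 half changed? N8-N4 is half changed at 59% of the stretch of the path in which the bonds change. In how many stages do the bonds change? Along the path the bonds change in one stage.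

N8 and N4 are the atoms to look at once more. 97% into the stretch of the path in which the bonds change, the electronic energy at B3LYP-D3(BJ)/def2-SVP in the gas phase stands at 11.8 kcal/mol above the minimum at the reactant end of the path; N8-N4 is 1.43 Å long (bond order 1.10). At 97% of that stretch the path is not yet at its end: the energy there lies 4.6 kcal/mol above the minimum at the product end of the path. The step carries a 7.2 kcal/mol reaction energy in electronic energy between the minima at the two ends of the path at B3LYP-D3(BJ)/def2-SVP in the gas phase.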